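What the forecaster could see was one drawn step and its list of changing bonds, with the level, the medium and the question asked; what it could not see was any number of the calculation. The drawing was this: `[O:5]([CH2:3][CH:6]=[CH2:4])[c:10]1[cH:11][c:9](Cc2c(C(OC)=O)[nH]c3ccc(Br)cc23)[cH:2]c(c1OC)OC>>[CH:2]1=[C:9](Cc2c3cc(ccc3[nH]c2C(OC)=O)Br)[C@@H:11]([C:10](=[O:5])C(=C1OC)OC)[CH2:4][CH:6]=[CH2:3]`. In the reactant, O5 is bonded to ring carbon C10 and carries the allyl chain through C3, and C6 and C4 complete that chain. C11 is the ring carbon between C10 and C9, and C9 bears the methylene bridge to the indole. C4-C11 forms and C3-O5 breaks. In the product, C10 is a carbonyl carbon with O5, C11 bears the allyl chain through C4, C6-C3 is the alkene of that chain, and C9-C2 is a double bond of the ring.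

The change drawn is a Claisen shift of an allyl aryl ether.

The forecaster reasoned that the main cost would be the loss of the ring's aromatic character. It expected that cost to make the step harder than the rearrangement of a simple allyl vinyl ether. The forecaster judged that the methoxy group beside C10 should change the barrier only slightly. It thought that the distant indole with its ester and bromine should have almost no direct effect. The forecaster expected the product to lie above the reactant, and it reasoned that the transition state should be fairly late. It expected C3-O5 to be greatly stretched at the saddle point. The forecaster reasoned that C4-C11 should be long because the ring would be a reluctant partner, but that the late character should draw that bond in.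

Behind both energies and geometries stands OrbMol v2, a neural network potential. Numbers mean gas-phase electronic energy, counted from the reactant-side minimum.

The computation finds a 36.8 kcal/mol barrier for this step. The blind guess of 36.0 kcal/mol for the barrier lies 0.8 kcal/mol under the calculated value. The path was traced from a single initial conformer.

Turning to the transition state, the bond orders are Wiberg's, computed with GFN2-xTB. In the ring, the computed structure has a C10-C11 bond order of 1.19 at the saddle point, a C11-C9 bond order of 1.24 and a C9-C2 bond order of 1.56. At the oxygen and in the allyl chain, the same structure shows an O5-C10 bond order of 1.41, a C6-C3 bond order of 1.47 and a C4-C6 bond order of 1.46. The two bonds drawn as forming and breaking carry a C4-C11 bond order of 0.36 and a C3-O5 bond order of 0.34.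

Their lengths come next. In the reactant, the calculation yields C3-O5 at 1.44 Å at the start of the path, and the saddle point shows C3-O5 of length 2.04 Å at the saddle point. The forecast of 2.20 Å for C3-O5 is 0.16 Å longer than the calculated value. For the forming bond, the product has C4-C11 measuring 1.56 Å at the product end of the path, and the saddle point shows C4-C11 at 2.14 Å at the saddle. The guess of 2.30 Å for C4-C11 is 0.16 Å longer than the calculated value. The potential stands in for ωB97M-V/def2-TZVPD. The energy of the saddle point was lowered by three tenths of a kcal/mol, to agree with DFT on similar steps.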